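`CC(C)(c1ccccc1Cl)[S@H+:7][SiH2-:2]`

Si2-H7 has to be made and S7-H7 has to be broken, and the reaction as drawn is `CC(C)(c1ccccc1Cl)[S@H+:7][SiH2-:2]>>CC(C)(c1ccccc1Cl)[S:7][SiH3:2]`. What do the structures themselves say? On the left, S7 carries the formal positive charge and is bonded to H7, to Si2 and to a carbon. That carbon bears two methyl groups and a benzene ring with chlorine on the neighbouring ring carbon. Si2 carries the formal negative charge and two hydrogens of its own. On the right both formal charges are gone, the former H7 sits on Si2, and Si2 has three hydrogens. Si2-S7 is drawn as a single bond on both sides.

As drawn, from left to right, this step is a shift of a hydrogen from sulfur to silicon in the Lewis adduct of a silylene with a single thiol molecule, the second half of the insertion into the S-H bond, computed in the gas phase.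

Before any energy is believed, where do the structures come from? The saddle point and the minima on both sides were optimised at B3LYP-D3(BJ)/def2-SVP, in gas phase, and every other level named below is a single point on those geometries. What has to be known, then? How high is the saddle point at the geometry's own level? What does each other level give for it? And how far does each of those values stand from the geometry's own?

For the energies, unless the sentence names something else, read every energy as electronic energy at B3LYP-D3(BJ)/def2-SVP in the gas phase and every barrier as measured from the reactant at its lowest located minimum. In the calculation, the passage of H7 from S7 to Si2 has a barrier of 18.4 kcal/mol at B3LYP-D3(BJ)/def2-SVP in the gas phase, in electronic energy, above the reactant at its lowest located minimum.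

One value tells a sceptic what one level says, and the next level has to be asked. Which value belongs to B3LYP/6-31G(d)? The saddle point there has a barrier of 18.9 kcal/mol at B3LYP/6-31G(d)//B3LYP-D3(BJ)/def2-SVP in the gas phase, in electronic energy, above the reactant at its lowest located minimum. And B3LYP-D3(BJ)/def2-TZVP? Its single point returns a barrier of 19.0 kcal/mol at B3LYP-D3(BJ)/def2-TZVP//B3LYP-D3(BJ)/def2-SVP in the gas phase, in electronic energy, above the reactant at its lowest located minimum. The next level to question is PBE0-D3(BJ)/def2-TZVP, and computed there the step shows a barrier of 18.3 kcal/mol at PBE0-D3(BJ)/def2-TZVP//B3LYP-D3(BJ)/def2-SVP in the gas phase, in electronic energy, above the reactant at its lowest located minimum. What stands at the saddle point with M06-2X/6-31G(d)? The answer is a barrier of 20.9 kcal/mol at M06-2X/6-31G(d)//B3LYP-D3(BJ)/def2-SVP in the gas phase, in electronic energy, above the reactant at its lowest located minimum. That leaves ωB97X-D/def2-TZVP, where the step carries a barrier of 19.9 kcal/mol at ωB97X-D/def2-TZVP//B3LYP-D3(BJ)/def2-SVP in the gas phase, in electronic energy, above the reactant at its lowest located minimum.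

What about the far side of the saddle point, the product against the reactant? The step has a -41.2 kcal/mol reaction energy at B3LYP-D3(BJ)/def2-SVP in the gas phase, in electronic energy, between the reactant and the product, each at its lowest located minimum. The two single points named next supply a -44.0 kcal/mol reaction energy at B3LYP/6-31G(d)//B3LYP-D3(BJ)/def2-SVP in the gas phase, in electronic energy, between the reactant and the product, each at its lowest located minimum and a -42.2 kcal/mol reaction energy at B3LYP-D3(BJ)/def2-TZVP//B3LYP-D3(BJ)/def2-SVP in the gas phase, in electronic energy, between the reactant and the product, each at its lowest located minimum. Two more supply a -42.6 kcal/mol reaction energy at PBE0-D3(BJ)/def2-TZVP//B3LYP-D3(BJ)/def2-SVP in the gas phase, in electronic energy, between the reactant and the product, each at its lowest located minimum and a -45.0 kcal/mol reaction energy at M06-2X/6-31G(d)//B3LYP-D3(BJ)/def2-SVP in the gas phase, in electronic energy, between the reactant and the product, each at its lowest located minimum. The remaining one returns a -45.3 kcal/mol reaction energy at ωB97X-D/def2-TZVP//B3LYP-D3(BJ)/def2-SVP in the gas phase, in electronic energy, between the reactant and the product, each at its lowest located minimum.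

Now the question a sceptic came for: how far does each barrier stand from the geometry's own value? Take the levels in the order already used. For the opening single point, in electronic energy in the gas phase, the change from B3LYP-D3(BJ)/def2-SVP to B3LYP/6-31G(d)//B3LYP-D3(BJ)/def2-SVP moves the barrier, counted from the reactant at its lowest located minimum, by 0.5 kcal/mol: the two values count as about the same. For the second, in electronic energy in the gas phase, the change from B3LYP-D3(BJ)/def2-SVP to B3LYP-D3(BJ)/def2-TZVP//B3LYP-D3(BJ)/def2-SVP moves the barrier, counted from the reactant at its lowest located minimum, by 0.6 kcal/mol: the two values count as about the same. For the third, in electronic energy in the gas phase, the change from B3LYP-D3(BJ)/def2-SVP to PBE0-D3(BJ)/def2-TZVP//B3LYP-D3(BJ)/def2-SVP moves the barrier, counted from the reactant at its lowest located minimum, by 0.1 kcal/mol: the two values count as about the same. For the fourth, in electronic energy in the gas phase, the change from B3LYP-D3(BJ)/def2-SVP to M06-2X/6-31G(d)//B3LYP-D3(BJ)/def2-SVP raises the barrier, counted from the reactant at its lowest located minimum, by 2.5 kcal/mol. And for the fifth, in electronic energy in the gas phase, the change from B3LYP-D3(BJ)/def2-SVP to ωB97X-D/def2-TZVP//B3LYP-D3(BJ)/def2-SVP raises the barrier, counted from the reactant at its lowest located minimum, by 1.5 kcal/mol.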